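`[CH2:9]=[N+:7]=[N-:5].FC(F)(F)[N:3]=[CH2:8]`

Only one group differs between the two reactions: C9 carries a hydrogen in the hydrogen member, `C=[N+]=[N-]`, and an acetyl group in the acetyl member, `CC(=O)C=[N+]=[N-]`. Everything else is held constant, and the partner in both is `C=NC(F)(F)F`. The hydrogen member, drawn with labels on the reacting atoms, is `[CH2:9]=[N+:7]=[N-:5].FC(F)(F)[N:3]=[CH2:8]>>FC(F)(F)[N:3]1[N:5]=[N:7][CH2:9][CH2:8]1`. Two bonds form, C9-C8 and N5-N3, and they close a ring of five atoms: N3, N5, N7, C9 and C8.

Before anything is claimed, the position of the change has to be pinned down. C9 is an atom that gains a bond, and the acetyl group is attached directly to it through its carbonyl carbon. The group stands on one end of the three-atom chain C9, N7, N5, and N5, at the other end, gains the second new bond.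

Three things are open, and none can be taken on trust. What does the group do to the barrier? What happens at the transition state, bond by bond? And where does each reaction end?

The terms of any energy have to be stated at the outset. What follows is electronic energy at ωB97M-V/def2-TZVP on geometries from B3LYP-D3(BJ)/def2-SVP in the gas phase wherever nothing else is named, with each barrier counted from the separated molecules. In the calculation, from the hydrogen member to the acetyl member the barrier in electronic energy above the separated molecules at ωB97M-V/def2-TZVP//B3LYP-D3(BJ)/def2-SVP in the gas phase goes up by 5.6 kcal/mol, from 7.9 kcal/mol to 13.5 kcal/mol.

Two barrier heights leave the saddle points themselves unseen, and those have to be inspected. By bond order is meant the Wiberg bond order in the IAO basis, by charge the IAO charge, at B3LYP-D3(BJ)/def2-SVP. The group stands on C9. The bond to inspect is C9-C8, with N5-N3 beside it. Which of the two has come further in the parent case? C9-C8 is further along than N5-N3 at the transition state of the hydrogen member. And with the acetyl group in place? C9-C8 is further along than N5-N3 at the transition state of the acetyl member. At what stage of the path do the two saddle points lie? The transition state is early in both members.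

A sceptic wants sizes as well as an order. How do the two members compare, atom by atom and bond by bond? The two members are about the same in the share of its change in bond order that C9-C8 has made, the share of its change in bond order that N5-N3 has made, the charge on N5, the charge on C8 and the charge on N3, all at the transition state.

C9 is the atom still to check, the one that carries the group. What charge does it hold in each member? The charge on C9 at the transition state of the acetyl member, -0.15 e, is more positive than that at the transition state of the hydrogen member, -0.27 e.

Then the far end of the step has to be examined. Where does each reaction finish, relative to its own starting molecules? The reaction energy in electronic energy between the separate, relaxed molecules of the two sides at ωB97M-V/def2-TZVP//B3LYP-D3(BJ)/def2-SVP in the gas phase for the hydrogen member, -29.2 kcal/mol, is lower than that for the acetyl member, -22.3 kcal/mol.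

One check remains: how far does the effect on the barrier hang on the method behind the energies? The barrier in electronic energy above the separated molecules at B3LYP-D3(BJ)/def2-SVP in the gas phase for the acetyl member, 12.3 kcal/mol, is higher than that for the hydrogen member, 6.0 kcal/mol.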